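Note to self: start with what hangs on the reacting atoms, reading it straight off the drawing: `C/[N+:9]([CH2-:4])=[CH:2]/[C:8](C)=O.CO[C:3](C)=[CH2:6]>>CO[C@@:3]1(C)[CH2:4][N:9](C)[C@H:2]([C:8](C)=O)[CH2:6]1`. As drawn, from left to right, this step is a 1,3-dipolar cycloaddition of an azomethine ylide to an alkene. The ylide reacts through three atoms: C4, N9 and C2. C4 is a methylene end, drawn with the negative charge. N9 is drawn with the positive charge; it carries a methyl group and a double bond to C2. C2 has one hydrogen and an acetyl group, attached through the carbonyl carbon C8. On the alkene, C6 is a methylene end, and C3 carries a methoxy group and a methyl group. Two bonds form: C2-C6 and C4-C3. C6-C3 drops to a single bond. In the product, N9, C4, C3, C6 and C2 make up a five-membered ring. The drawn formal charges are gone, and N9 is a neutral nitrogen with three single bonds, one of them to its methyl group. C3 bears the methoxy group, the methyl group, C4 and C6. C2 bears its hydrogen, the acetyl group, N9 and C6. Both carbons are drawn as stereocentres with a defined configuration. Barriers are heights above the separated molecules; the structures are the gas-phase ones throughout, and a solvent model is laid on them in single-point calculations; all barriers rest on electronic energies from B3LYP-D3(BJ)/def2-SVP. This step's barrier stands at 9.0 kcal/mol in the gas phase and at 10.7 kcal/mol in a conductor-like polarizable continuum model of toluene: the change of medium shifts the barrier by +1.7 kcal/mol. Across the 168 steps counted in this class, this change of medium moves the barrier by +1.3 kcal/mol in the median; +0.9 kcal/mol to +1.9 kcal/mol covers eight of ten steps; this step belongs to those counted and lies within that span. For a further step that belongs to this class, to get the barrier in the conductor-like model of toluene, add 1.3 kcal/mol to the one in the gas phase, plus or minus 0.6 kcal/mol, the span's greatest distance from the median; the margin is on the shift alone, not on how true the continuum model is. With this step's own numbers the rule reads 9.0 kcal/mol plus 1.3 kcal/mol, or 10.3 kcal/mol, while the conductor-like model of toluene gives 10.7 kcal/mol; the gap, 0.4 kcal/mol, lies inside the margin; had nothing been added, 1.7 kcal/mol would lie between the two.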